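In `CC(C)C[C:3]#[C:2][C:5](C)(C)[O:7][S:4]C>>CC(C)C[C:3]([S@:4](C)=[O:7])=[C:2]=[C:5](C)C`, C3-S4 forms and C5-O7 breaks. The step drawn here, read from left to right, is a [2,3]-sigmatropic rearrangement of a propargylic sulfenate to an allenyl sulfoxide. In the reactant, sulfur is bonded to a methyl group and to O7, and O7 is attached to C5, the carbon that carries two methyl groups. C5 is bonded to C2 of the alkyne, whose other end, C3, bears the isobutyl group. In the product, sulfur is bonded to C3 and keeps O7, now drawn as a sulfoxide oxygen. The drawn triple bond C3-C2 becomes a double bond, C2-C5 rises to a double bond, and O7-S4 rises to a double bond, which leaves an allene across C3, C2 and C5. At the transition state the reacting atoms C3, C2, C5, O7 and S4 form a ring of five atoms.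

A barrier is the height of that saddle point over a chosen zero. How high is it? What number belongs to each kind of energy, and from which point does the count begin? For the numbers that now enter, unless the sentence names something else, read every energy as electronic energy at ωB97M-V/def2-TZVP on geometries from B3LYP-D3(BJ)/def2-SVP in the gas phase and every barrier as measured from the reactant at its lowest located minimum. The calculation finds a 22.7 kcal/mol barrier at ωB97M-V/def2-TZVP//B3LYP-D3(BJ)/def2-SVP in the gas phase, in electronic energy, above the reactant at its lowest located minimum.

Zero-point energy is the vibrational energy that a molecule keeps even in its lowest vibrational state, and a bare electronic energy leaves it out. The next entry is a 21.1 kcal/mol barrier at ωB97M-V/def2-TZVP//B3LYP-D3(BJ)/def2-SVP in the gas phase, in electronic energy with zero-point energy, above the reactant at its lowest located minimum. Going from electronic energy to electronic energy with zero-point energy at B3LYP-D3(BJ)/def2-SVP in the gas phase lowers the barrier, counted from the reactant at its lowest located minimum, by 1.6 kcal/mol. Thermal terms lead on to enthalpy, which brings a 21.1 kcal/mol barrier at ωB97M-V/def2-TZVP//B3LYP-D3(BJ)/def2-SVP in the gas phase, in enthalpy, above the reactant at its lowest located minimum. The step to free energy yields a 21.1 kcal/mol barrier at ωB97M-V/def2-TZVP//B3LYP-D3(BJ)/def2-SVP in the gas phase, in free energy (harmonic, 1 atm), above the reactant at its lowest located minimum. Going from electronic energy to free energy (harmonic, 1 atm) at B3LYP-D3(BJ)/def2-SVP in the gas phase lowers the barrier, counted from the reactant at its lowest located minimum, by 1.6 kcal/mol. The treatment of the low modes is the next setting, and it yields a 21.1 kcal/mol barrier at ωB97M-V/def2-TZVP//B3LYP-D3(BJ)/def2-SVP in the gas phase, in free energy (low modes after Grimme, 1 atm), above the reactant at its lowest located minimum. The standard state comes at the end of this sequence. Its change gives a 21.1 kcal/mol barrier at ωB97M-V/def2-TZVP//B3LYP-D3(BJ)/def2-SVP in the gas phase, in free energy (harmonic, 1 M), above the reactant at its lowest located minimum and a 21.1 kcal/mol barrier at ωB97M-V/def2-TZVP//B3LYP-D3(BJ)/def2-SVP in the gas phase, in free energy (low modes after Grimme, 1 M), above the reactant at its lowest located minimum.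

The starting point remains. The reactant is one molecule, so no second partner enters the count, yet the path has a minimum of its own at its reactant end. Counted from there, the saddle point stands at a 22.6 kcal/mol barrier at ωB97M-V/def2-TZVP//B3LYP-D3(BJ)/def2-SVP in the gas phase, in electronic energy, above the minimum at the reactant end of the path.

Where does the step lead? The geometry level gives an 8.9 kcal/mol reaction energy at B3LYP-D3(BJ)/def2-SVP in the gas phase, in electronic energy, between the minima at the two ends of the path. The path ends with a 1.2 kcal/mol reaction energy at ωB97M-V/def2-TZVP//B3LYP-D3(BJ)/def2-SVP in the gas phase, in electronic energy, between the minima at the two ends of the path. By experiment this kind of rearrangement runs downhill, even where a calculation makes it uphill: in solution, propargylic sulfenates as a rule turn wholly into the allenyl sulfoxides.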